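Notes to self on the ring collapse `C=[C:2]1N[C:3](=O)[CH:4]=[C:6]1O>>O[C:6]#[CH:4].C=[C:2]1N[C:3]1=O`. The forecaster could see the drawn structures, the bonds that change, the level and the medium; it had no energy, no length and no bond order from the calculation.

What the drawing says. The reactant `C=[C:2]1N[C:3](=O)[CH:4]=[C:6]1O` is a five-membered ring holding the nitrogen, C3 with its carbonyl oxygen, C4, C6 with its hydroxyl group, and C2 with its exocyclic methylene group. It splits into `C=[C:2]1N[C:3]1=O`, a three-membered ring of the nitrogen, C3 and C2, and `[CH:4]#[C:6]O`, built from C4 and C6. C3-C2 forms. C3-C4 breaks. C6-C2 breaks. At the saddle point the reacting atoms C2, C3, C4 and C6 make a ring of four.

The forecast, in short. The forecaster reasoned that two breaking bonds and one forming bond in a single event should make the transition state demanding. It thought the small ring product would be poor in energy, and it judged the hydroxyl-bearing alkyne to be rather unstable as well. The forecaster argued that the reactant would give up the conjugation of its enamide and enol parts. The products were therefore expected to lie high above the reactant. From that the forecaster inferred that the transition state should look like the products. C6-C2 was expected to be strongly stretched there, and C3-C2 was expected to be largely made but still elongated. The barrier was expected to be very high.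

Now the calculation, geometry before energy. In the reactant ring the optimised structure has C6-C2 at 1.48 Å at the reactant end of the path. At the saddle point the same bond appears as C6-C2 at 2.51 Å at the transition state. The forecast of 2.20 Å for C6-C2 came out 0.31 Å too short. The new ring bond comes next, and the saddle point shows C3-C2 at 1.57 Å, against C3-C2 at 1.45 Å at the product end of the path. For this closing contact, the blind forecast of 1.95 Å for C3-C2 at the transition state came out 0.38 Å too long. A side note on the two bonds at C3: C3-C2 at the transition state, 1.57 Å, and C3-C4, 1.59 Å, are about the same.

How far has each bond come? A word on definitions: by bond order is meant the Wiberg bond order in the IAO basis, by charge the IAO charge, at B3LYP-D3(BJ)/def2-SVP. For the scission at C2, C6-C2 has made 92% of its change in bond order at the transition state. For the ring closure, C3-C2 has made 78% of its change in bond order. For the remaining bond, C3-C4 has made 28% of its change in bond order. Along the path C6-C2 changes before C3-C4, and along the path C3-C4 lags behind C3-C2. The future alkyne bond, C6-C4, has a bond order of 2.03 at the transition state. Averaged, the three forming and breaking bonds have made 66% of their change in bond order on average, and the calculation assigns a synchronicity of 0.71 at the transition state. Position of the saddle point on the path: the blind forecast that the transition state would be late holds: the saddle point is late.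

The vibration at the saddle point has a single imaginary frequency of 657i cm-1, and of the stretching of the three forming and breaking bonds in the imaginary mode, C6-C2 makes up 46%. Also worth keeping: the path runs in one stage.

Energies last. Convention for these notes: the level is ωB97M-V/def2-TZVP//B3LYP-D3(BJ)/def2-SVP in the gas phase and the energies are given in electronic energy, unless something else is named; a barrier is counted from the minimum at the reactant end of the path. The two ends of the path are separated by a 106.4 kcal/mol reaction energy in electronic energy between the minima at the two ends of the path at ωB97M-V/def2-TZVP//B3LYP-D3(BJ)/def2-SVP in the gas phase. The climb to the saddle point is a barrier in electronic energy above the minimum at the reactant end of the path at ωB97M-V/def2-TZVP//B3LYP-D3(BJ)/def2-SVP in the gas phase that comes to 151.0 kcal/mol. Here the blind forecast of 82.0 kcal/mol for the barrier in electronic energy above the minimum at the reactant end of the path at ωB97M-V/def2-TZVP//B3LYP-D3(BJ)/def2-SVP in the gas phase came out 69.0 kcal/mol too low.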